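Two bonds have to change in `CC(C)(C)[CH2:7][C:9]Cl>>CC(C)(C)/[CH:7]=[CH:9]\Cl`: H7-C7 has to break and H7-C9 has to form. Let us go through the drawing slowly, one atom at a time, and count what each carbon carries on each side of the arrow. On the left, C9 is the carbene carbon: it carries the chlorine and C7, and nothing else. C7 carries the tert-butyl group, C9 and two hydrogens, and H7 is one of those two. On the right, C9 carries the chlorine, C7 and the former H7, while C7 carries the tert-butyl group, C9 and the one remaining hydrogen. C7-C9 rises to a double bond in the drawing. C7 and C9 are bonded on both sides of the arrow, so H7 moves between neighbours. The chlorine stays on C9 and the tert-butyl group stays on C7.

The step drawn here, read from left to right, is a 1,2-shift of hydrogen in a singlet carbene.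

Let us write down how we read the numbers on this board. For the energies, unless the sentence names something else, read every energy as electronic energy at B3LYP-D3(BJ)/def2-SVP in the gas phase and every barrier as measured from the minimum at the reactant end of the path. For the bonds, the bond orders are of Wiberg's kind, in the IAO basis and the charges are IAO charges. The path runs in one stage.

H7 is the atom to watch, with its distances to C7 and to C9. 3% of the way along the stretch of the path in which the bonds change, the electronic energy at B3LYP-D3(BJ)/def2-SVP in the gas phase lies 1.4 kcal/mol above the minimum at the reactant end of the path; H7-C9 measures 1.84 Å (bond order 0.10), H7-C7 measures 1.13 Å (0.82).

Where does the transition state lie on this stretch? The transition state is reached at 49% of the stretch of the path in which the bonds change.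

How high does it stand above the left-hand structure? The calculation gives an 8.3 kcal/mol barrier above the minimum at the reactant end of the path, in electronic energy at B3LYP-D3(BJ)/def2-SVP in the gas phase. Right beside it on the board we write a 7.8 kcal/mol barrier above the minimum at the reactant end of the path, in electronic energy at ωB97M-V/def2-TZVP//B3LYP-D3(BJ)/def2-SVP in the gas phase.

Is this transition state early, central or late, going by the bonds themselves? Early or late is judged here by the bond orders: on average the two forming and breaking bonds have come 42% of their way at the transition state (early under 40%, late over 60%), which makes it central; the place on the way, in per cent of the stretch, is a second measure.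

We turn now to the other side of the saddle and look again at H7-C9 and H7-C7. 99% of the way along the stretch of the path in which the bonds change, the electronic energy at B3LYP-D3(BJ)/def2-SVP in the gas phase lies 22.0 kcal/mol below the minimum at the reactant end of the path; H7-C9 measures 1.13 Å (bond order 0.89), H7-C7 measures 1.76 Å (0.05).

From the point at 99% of that stretch the energy has 40.2 kcal/mol yet to fall to the minimum at the product end of the path. The step as a whole comes to a reaction energy of -62.2 kcal/mol between the minima at the two ends of the path, in electronic energy at B3LYP-D3(BJ)/def2-SVP in the gas phase.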